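In `CCC(=O)c1cc[n:1]cc1.C[C:7]1(C(F)(F)F)[O:3][O:8]1>>CCC(=O)c1cc[n+:1]([O-:3])cc1.C[C:7](C(F)(F)F)=[O:8]` I have to make N1-O3 and to break O3-O8 and O3-C7. As drawn, from left to right, this step is an oxidation of a pyridine at nitrogen to its N-oxide by a dioxirane.

I look at the dioxirane first. In `C[C:7]1(C(F)(F)F)[O:3][O:8]1`, C7, O3 and O8 close a three-membered ring, and C7 also carries a methyl group and a trifluoromethyl group. O3 is the atom that leaves. O8 stays on C7, and O8-C7 rises to a double bond in `CC(=O)C(F)(F)F`.

Now the other partner, `CCC(=O)c1cc[n:1]cc1`. N1 sits in a six-membered ring, across from the carbon that bears the propanoyl group. In `CCC(=O)c1cc[n+:1]([O-:3])cc1`, N1 holds O3, with a positive formal charge on N1 and a negative one on O3.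

That settles the atoms. The saddle point and the minima on both sides were optimised at B3LYP-D3(BJ)/def2-SVP; every other level is a single point on those geometries. Three things are open. How high is the barrier? How much energy does the step release? How far do those numbers differ from level to level?

The level is B3LYP-D3(BJ)/def2-SVP in the gas phase, the energies are given in electronic energy and a barrier is counted from the separated molecules, unless something else is named.

I start at the level of the geometries. The step has a barrier that comes to 4.0 kcal/mol above the separated molecules, in electronic energy at B3LYP-D3(BJ)/def2-SVP in the gas phase. Between its two sides, I get a reaction energy that comes to -36.7 kcal/mol between the separate, relaxed molecules of the two sides, in electronic energy at B3LYP-D3(BJ)/def2-SVP in the gas phase.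

I take the basis sets next, starting with B3LYP-D3(BJ)/6-31G(d). Single points there give a barrier that comes to 3.8 kcal/mol above the separated molecules, in electronic energy at B3LYP-D3(BJ)/6-31G(d)//B3LYP-D3(BJ)/def2-SVP in the gas phase. For the two sides of the step, I now have a reaction energy that comes to -32.6 kcal/mol between the separate, relaxed molecules of the two sides, in electronic energy at B3LYP-D3(BJ)/6-31G(d)//B3LYP-D3(BJ)/def2-SVP in the gas phase. I note the shift: set against B3LYP-D3(BJ)/def2-SVP, B3LYP-D3(BJ)/6-31G(d)//B3LYP-D3(BJ)/def2-SVP moves the barrier, counted from the separated molecules, by 0.2 kcal/mol: the two values count as about the same; both barriers are in electronic energy in the gas phase.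

On to B3LYP-D3(BJ)/def2-TZVP. The calculation arrives at a barrier that comes to 5.3 kcal/mol above the separated molecules, in electronic energy at B3LYP-D3(BJ)/def2-TZVP//B3LYP-D3(BJ)/def2-SVP in the gas phase. The two sides are separated by a reaction energy that comes to -37.1 kcal/mol between the separate, relaxed molecules of the two sides, in electronic energy at B3LYP-D3(BJ)/def2-TZVP//B3LYP-D3(BJ)/def2-SVP in the gas phase. Set against B3LYP-D3(BJ)/def2-SVP, B3LYP-D3(BJ)/def2-TZVP//B3LYP-D3(BJ)/def2-SVP raises the barrier, counted from the separated molecules, by 1.3 kcal/mol; both barriers are in electronic energy in the gas phase.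

Last comes a final single point, where the step has a barrier that comes to 8.5 kcal/mol above the separated molecules, in electronic energy at PBE0-D3(BJ)/def2-SVP//B3LYP-D3(BJ)/def2-SVP in the gas phase. Its two sides stand apart by a reaction energy that comes to -35.6 kcal/mol between the separate, relaxed molecules of the two sides, in electronic energy at PBE0-D3(BJ)/def2-SVP//B3LYP-D3(BJ)/def2-SVP in the gas phase. Set against B3LYP-D3(BJ)/def2-SVP, PBE0-D3(BJ)/def2-SVP//B3LYP-D3(BJ)/def2-SVP raises the barrier, counted from the separated molecules, by 4.5 kcal/mol; both barriers are in electronic energy in the gas phase. Outside that comparison, ωB97M-V/def2-TZVP, which benchmarks usually find more accurate, gives this step a reaction energy of -29.5 kcal/mol on the same geometries. ωB97M-V/def2-TZVP also gives this step a barrier of 15.2 kcal/mol, though it may overshoot there.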